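I take this one bond at a time. I start at the reactant end of the path, with the two molecules as drawn: `O=C1CC/[N+:3](=[CH:9]\c2ccc(F)cc2)[N-:5]1.[CH2:4]=[O:7]>>O=C1CC[N:3]2[C@H:9](c3ccc(F)cc3)[O:7][CH2:4][N:5]12`

As drawn, from left to right, this step is a 1,3-dipolar cycloaddition of an azomethine imine to a carbonyl group.

I read the left partner. It holds a five-membered ring: the carbonyl carbon, two methylene carbons, N3 and N5. N3 carries the formal plus charge and a double bond to C9. N5 carries the formal minus charge and is bonded to the carbonyl carbon. C9 bears one hydrogen and the para-fluorophenyl group. I read the right partner. It is formaldehyde, with C4 double-bonded to O7. C9, N3 and N5 are a chain of three atoms. C4 and O7 are a pair. Each end of the chain meets one atom of the pair.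

Now the right side of the drawing. Two bonds form: C9-O7 and N5-C4. C9-N3 drops to a single bond. O7-C4 drops to a single bond. A second five-membered ring closes: N3, C9, O7, C4 and N5. The two rings share N3 and N5. Both formal charges are gone in the product. C9 now carries O7, N3, the hydrogen and the aryl group.

The drawing stops there. The energies and the distances are still open, and I fix my terms for them. Unless something else is named, barriers are counted from the complex of the two partners and given in electronic energy, in the gas phase, at B3LYP-D3(BJ)/def2-SVP. The charges are IAO charges and the bond orders are of Wiberg's kind, in the IAO basis.

How far apart are C9 and O7, and N5 and C4, at the start of the stretch?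

The point at 1% of the stretch of the path in which the bonds change has an electronic energy at B3LYP-D3(BJ)/def2-SVP in the gas phase of 1.8 kcal/mol above the complex of the two partners, with 2.55 Å for C9-O7 (bond order 0.05), 2.38 Å for N5-C4 (0.15).

How high is the barrier?

The calculation finds a barrier that comes to 8.9 kcal/mol above the complex of the two partners, in electronic energy at B3LYP-D3(BJ)/def2-SVP in the gas phase. Beside it stands a barrier that comes to 7.2 kcal/mol above the complex of the two partners, in electronic energy at ωB97M-V/def2-TZVP//B3LYP-D3(BJ)/def2-SVP in the gas phase.

Where does the transition state lie on the path?

The transition state is reached at 51% of the stretch of the path in which the bonds change.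

How far have the two forming bonds come there?

At the transition state the two forming bonds stand, on average, at 41% of their change in bond order; under 40% counts as early and over 60% as late, so it is central; the per cent of the stretch measures something else, the place on the way. Along the path the bonds change in one stage.

How far apart do C9 and O7, and N5 and C4, stand near the close of the stretch?

The point at 99% of the stretch of the path in which the bonds change has an electronic energy at B3LYP-D3(BJ)/def2-SVP in the gas phase of 11.6 kcal/mol below the complex of the two partners, with 1.47 Å for C9-O7 (bond order 0.89), 1.50 Å for N5-C4 (0.93).

The path goes on beyond the point at 99% of that stretch: the energy there is still 6.4 kcal/mol above the minimum at the product end of the path. The calculation gives a reaction energy of -18.0 kcal/mol between the minima at the two ends of the path, in electronic energy at B3LYP-D3(BJ)/def2-SVP in the gas phase. For steps of this kind the more reliable ωB97M-V/def2-TZVP puts the reaction energy about 7 kcal/mol lower than B3LYP-D3(BJ)/def2-SVP does, which would make it about -25 kcal/mol for this step.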